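Exam question: trace the reaction `COC(=O)C[N:8]=[N+:3]=[N-:9].c1cc([C:5]#[CH:6])co1>>COC(=O)C[n:8]1[n:3][n:9][c:5](-c2ccoc2)[cH:6]1` along its computed path from the reactant end to the product end.

At the reactant end stand the two partners, the azide `COC(=O)C[N:8]=[N+:3]=[N-:9]` and the alkyne `[CH:6]#[C:5]c1ccoc1`. In the azide, a chain of three nitrogen atoms runs N8, N3, N9. N8 carries the methylene carbon, and that carbon is joined to the carbonyl carbon of the methyl ester group. As drawn, N3 in the middle bears a formal positive charge and the terminal N9 a formal negative charge. In the alkyne, C5 and C6 are joined by the triple bond. C5 carries the furan ring, and C6 carries the hydrogen atom. As drawn, from left to right, this step is a 1,3-dipolar cycloaddition of an azide to an alkyne. The product `COC(=O)C[n:8]1[cH:6][c:5](-c2ccoc2)[n:9][n:3]1` has a five-membered ring of three nitrogen atoms and two carbon atoms. Reading the labels across the arrow, N8 is bonded to C6 and N9 to C5 in that ring, so two bonds form, N8-C6 and N9-C5. The furan ring stays on C5, and the ester side chain stays on N8. N3 has N8 and N9 as its two ring neighbours. The drawing leaves the energies along the path open, and the place of the transition state with them.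

For the energies told here, the level is B3LYP-D3(BJ)/def2-SVP in the gas phase, the energies are given in electronic energy and a barrier is counted from the complex of the two partners, unless something else is named. Throughout, by bond order is meant the Wiberg bond order in the IAO basis. In the calculation, the bonds to watch are N8-C6 and N9-C5. 25% into the stretch of the path in which the bonds change, the electronic energy at B3LYP-D3(BJ)/def2-SVP in the gas phase stands at 20.9 kcal/mol above the complex of the two partners; N8-C6 is 2.19 Å long (bond order 0.25), N9-C5 is 2.30 Å long (0.23).

Where does the transition state lie? The transition state comes at 29% of the stretch of the path in which the bonds change. How high does it stand? The calculation gives a 21.1 kcal/mol barrier at B3LYP-D3(BJ)/def2-SVP in the gas phase, in electronic energy, above the complex of the two partners, and beside it stands a 24.1 kcal/mol barrier at ωB97M-V/def2-TZVP//B3LYP-D3(BJ)/def2-SVP in the gas phase, in electronic energy, above the complex of the two partners. How far have the two forming bonds come at this saddle point? At the transition state the two forming bonds stand, on average, at 22% of their change in bond order; under 40% counts as early and over 60% as late, so it is early; the per cent of the stretch measures something else, the place on the way. Which of N8-C6 and N9-C5 has come further there? N8-C6 and N9-C5 are about equally far along at the transition state.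

Beyond the transition state, attention stays on N8-C6 and N9-C5. 49% into the stretch of the path in which the bonds change, the electronic energy at B3LYP-D3(BJ)/def2-SVP in the gas phase stands at 14.0 kcal/mol above the complex of the two partners; N8-C6 is 1.94 Å long (bond order 0.58), N9-C5 is 2.02 Å long (0.56). The path goes on beyond the point at 49% of that stretch: the energy there is still 80.8 kcal/mol above the minimum at the product end of the path. The step carries a -66.8 kcal/mol reaction energy at B3LYP-D3(BJ)/def2-SVP in the gas phase, in electronic energy, between the minima at the two ends of the path.

Where along the stretch is each new bond half changed? N8-C6 is half changed at 52% of the stretch of the path in which the bonds change, and N9-C5 is half changed at 55% of that stretch. Do N8-C6 and N9-C5 change together or one after the other? Along the path N8-C6 and N9-C5 change together.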